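`[H]/N=C\[C:4]12N[CH:9]1[C:3](O)=[N:8]2`

One bond has to break in this step, C4-C9, and no new bond has to be made. The reactant `[H]/N=C\[C:4]12N[CH:9]1[C:3](O)=[N:8]2` holds two fused rings that share this bond. One is the three-membered ring of C4, C9 and the ring nitrogen that bears a hydrogen. The other is the four-membered ring of C4, C9, C3 and N8. When the shared bond is lost, the two small rings open into a single five-membered ring, that of `[H]/N=C\[c:4]1[nH][cH:9][c:3](O)[n:8]1`. The other changes in the drawing lie around that ring. C3-N8 drops to a single bond. C3-C9 and C4-N8 each gain double-bond character. The hydroxyl group stays on C3 and the imine side chain stays on C4; neither takes part in the list of changing bonds.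

The saddle point and the minima on both sides of it were optimised at B3LYP-D3(BJ)/def2-SVP, and every other level discussed below is a single point on those structures. Two questions are open. How high is the barrier for cutting the shared bond at the level of the optimisation? And by how much does that number differ when the same set of structures is evaluated at the other two levels?

A convention comes before any energy: unless something else is named, an energy here is an electronic energy at B3LYP-D3(BJ)/def2-SVP in the gas phase, and a barrier is counted from the minimum at the reactant end of the path. For the opening of the bicycle the calculation gives a barrier of 23.4 kcal/mol in electronic energy above the minimum at the reactant end of the path at B3LYP-D3(BJ)/def2-SVP in the gas phase. The energy change across the step appears as a reaction energy in electronic energy between the minima at the two ends of the path at B3LYP-D3(BJ)/def2-SVP in the gas phase that comes to -75.4 kcal/mol.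

The next level in the series carries the same functional name and the same basis set. Here the result is a barrier of 23.5 kcal/mol in electronic energy above the minimum at the reactant end of the path at B3LYP/def2-SVP//B3LYP-D3(BJ)/def2-SVP in the gas phase, and going from B3LYP-D3(BJ)/def2-SVP to B3LYP/def2-SVP//B3LYP-D3(BJ)/def2-SVP, in electronic energy in the gas phase, moves the barrier, counted from the minimum at the reactant end of the path, by 0.2 kcal/mol, which counts as about the same. For the two ends of the path this level yields a reaction energy in electronic energy between the minima at the two ends of the path at B3LYP/def2-SVP//B3LYP-D3(BJ)/def2-SVP in the gas phase that comes to -75.2 kcal/mol.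

The third level differs in both functional and basis set. Its single points lead to a barrier of 27.5 kcal/mol in electronic energy above the minimum at the reactant end of the path at M06-2X/def2-TZVP//B3LYP-D3(BJ)/def2-SVP in the gas phase, along with a reaction energy in electronic energy between the minima at the two ends of the path at M06-2X/def2-TZVP//B3LYP-D3(BJ)/def2-SVP in the gas phase that comes to -67.7 kcal/mol. Against the level of the optimisation, going from B3LYP-D3(BJ)/def2-SVP to M06-2X/def2-TZVP//B3LYP-D3(BJ)/def2-SVP, in electronic energy in the gas phase, raises the barrier, counted from the minimum at the reactant end of the path, by 4.1 kcal/mol.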